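Read from the structures, the reaction `C[C:4]#[N+:5][S-:8].CC[C:2]#[C:9]C(=O)OC>>CC[c:2]1[s:8][n:5][c:4](C)[c:9]1C(=O)OC` places a methyl group on C4, an ethyl group on C2 and a methyl ester group on C9. As drawn, from left to right, this step is a 1,3-dipolar cycloaddition of a nitrile sulfide to an alkyne. The nitrile sulfide `C[C:4]#[N+:5][S-:8]` is a row of three heavy atoms, C4, N5 and S8, with a triple bond between C4 and N5. Its formal positive charge stands on N5 and its formal negative charge on S8, and the methyl group on C4 is its one substituent. The alkyne `CC[C:2]#[C:9]C(=O)OC` has its triple bond between C2 and C9, and the two alkyne carbons carry different groups. C2 bears the ethyl group through its methylene end; C9 bears the carbonyl carbon of the ester group, whose second oxygen carries a methyl group. The reaction as drawn pairs the ends of the two molecules in one definite way: C4, the carbon end of the nitrile sulfide, bonds to C9, and S8, its sulfur end, bonds to C2. Two bonds form, C4-C9 and S8-C2. C4-N5 and C9-C2 are each drawn as a triple bond in the reactant and as a ring bond in the product. The product `CC[c:2]1[s:8][n:5][c:4](C)[c:9]1C(=O)OC` holds a new five-membered ring, closed through S8, N5, C4, C9 and C2, and carries no formal charges. In it, C2 bears the ethyl group beside S8, C9 bears the ester group between C2 and C4, and C4 bears the methyl group beside N5. On geometries from B3LYP-D3(BJ)/def2-SVP throughout: electronic energies in the gas phase, with barriers from the separated molecules. At B3LYP-D3(BJ)/def2-SVP this step's barrier is 3.0 kcal/mol, at B3LYP-D3(BJ)/def2-TZVP 5.5 kcal/mol: a move by +2.5 kcal/mol. For that change the class's median is +2.3 kcal/mol over 322 steps computed alike; eight of ten lie between +1.8 kcal/mol and +3.4 kcal/mol; this step lies inside that span. The barrier at B3LYP-D3(BJ)/def2-SVP with the class's median added came within 1.1 kcal/mol of the barrier at B3LYP-D3(BJ)/def2-TZVP in eight of ten or more of these steps: allow for as much on a next step of the class. On this step itself 3.0 kcal/mol with the median added gives 5.3 kcal/mol, 0.2 kcal/mol from the 5.5 kcal/mol at B3LYP-D3(BJ)/def2-TZVP: within that allowance; with nothing added the two barriers lie 2.5 kcal/mol apart; this step is one of the 322 steps counted.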